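`COC(OC)/[C:9](=[CH:1]/[O:4][C:6](C)=O)[C:8](C)=[O:7]`

In the reactant an acetyl group sits on O4, with C6 as its carbonyl carbon. O4 is joined to C1, which carries one hydrogen and is double-bonded to C9. C9 also bears a dimethoxymethyl group and the ketone carbon C8, which holds a methyl group and the carbonyl oxygen O7. The reaction as drawn is `COC(OC)/[C:9](=[CH:1]/[O:4][C:6](C)=O)[C:8](C)=[O:7]>>COC(OC)/[C:9]([CH:1]=[O:4])=[C:8](\C)[O:7][C:6](C)=O`. In the product the acetyl group stands on O7, and C1 is an aldehyde carbon. As drawn, from left to right, this step is a 1,5-shift of an acyl group between the two oxygens of an enol ester of a 1,3-dicarbonyl compound. As drawn, O7-C6 forms and O4-C6 breaks. In the chain between the two oxygens, C1-O4 rises to a double bond and C8-C9 rises to a double bond, while O7-C8 drops to a single bond and C9-C1 drops to a single bond.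

The forecaster reasoned that O7 would be a weak nucleophile toward the ester carbon C6. From the structures one would expect O7-C6 to develop first and O4-C6 to let go afterwards. The forecaster pictured a path in two stages: addition-like and then elimination-like. The forecaster judged the two ends comparable in energy, so the transition state should be central. The weak nucleophile should push the barrier up, while the favourable ring size and the conjugated leaving oxygen should pull it down.

Barriers are counted from the minimum at the reactant end of the path; unless something else is named they are given in electronic energy, in the gas phase, at B3LYP-D3(BJ)/def2-SVP. Bond orders are Wiberg bond orders in the IAO basis and charges are IAO charges. Where does the transition state lie? The transition state comes at 48% of the stretch of the path in which the bonds change. Concerning its position, the blind forecast that the transition state would be central holds: judged by how far the bond changes have come at the transition state, 51% on average (under 40% early, over 60% late), the transition state is central; the per cent of the stretch says where it lies on the way, which is another measure. The climb to this saddle point comes out as a barrier in electronic energy above the minimum at the reactant end of the path at ωB97M-V/def2-TZVP//B3LYP-D3(BJ)/def2-SVP in the gas phase that comes to 14.5 kcal/mol. Beside it stands a barrier in electronic energy above the minimum at the reactant end of the path at B3LYP-D3(BJ)/def2-SVP in the gas phase that comes to 12.5 kcal/mol. The blind forecast of 28.0 kcal/mol for the barrier in electronic energy above the minimum at the reactant end of the path at B3LYP-D3(BJ)/def2-SVP in the gas phase was 15.5 kcal/mol too high.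

Do O7-C6 and O4-C6 change together or one after the other? The blind forecast that O7-C6 would change before O4-C6 along the path does not hold: along the path O4-C6 and O7-C6 change together. As for the shape of the path, the forecast that the path would run in two stages does not hold: the path has a single stage.

The atoms to watch are C6 and its two oxygens, O7 and O4: 51% into the stretch of the path in which the bonds change, the electronic energy at B3LYP-D3(BJ)/def2-SVP in the gas phase stands at 12.4 kcal/mol above the minimum at the reactant end of the path; O7-C6 is 1.68 Å long (bond order 0.54), O4-C6 is 1.79 Å long (0.42). On the same two bonds, 100% into that stretch the energy stands at 3.7 kcal/mol; O7-C6 is 1.41 Å long (bond order 0.92), O4-C6 is 2.41 Å long (0.05). At 100% of that stretch the path is not yet at its end: the energy there lies 2.1 kcal/mol above the minimum at the product end of the path. The step carries a 1.6 kcal/mol reaction energy in electronic energy between the minima at the two ends of the path at B3LYP-D3(BJ)/def2-SVP in the gas phase.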